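`CC(=O)[C:9]#[N+:6][O-:8].C[C:5](C#N)=[CH2:7]`

Two bonds have to be made here, C9-C5 and O8-C7, and nothing has to be cut outright. The starting materials are `CC(=O)[C:9]#[N+:6][O-:8]`, which carries an acetyl group on C9 and formal charges on N6 and O8, and `C[C:5](C#N)=[CH2:7]`, an alkene whose C5 bears a methyl group and a cyano group while C7 is a plain methylene end. The target is `CC(=O)[C:9]1=[N:6][O:8][CH2:7][C@:5]1(C)C#N`. In the drawing, C9-N6 drops to a double bond and C5-C7 drops to a single bond. The new ring runs C9, N6, O8, C7, C5, so it has five members, and C5 becomes a quaternary centre next to the acetyl-bearing carbon.

As a bench chemist reading this result, I want three things from it. How high is the hill? Where on the path does the top lie? And how long are the two new bonds at the top and at the end of the path?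

Some housekeeping comes ahead of any numbers. On energies, barriers are counted from the complex of the two partners; unless something else is named they are given in electronic energy, in the gas phase, at B3LYP-D3(BJ)/def2-SVP. On bonding, bond orders are Wiberg bond orders in the IAO basis.

The place to look at the molecule is the top of the hill, where the five reacting atoms form a ring and the two contacts from C9 and O8 to the alkene carbons can be read side by side. In the calculation, 36% into the stretch of the path in which the bonds change, the electronic energy at B3LYP-D3(BJ)/def2-SVP in the gas phase stands at 18.6 kcal/mol above the complex of the two partners; C9-C5 is 2.22 Å long (bond order 0.28), O8-C7 is 2.25 Å long (0.26). As for where the summit lies, the transition state comes at 36% of the stretch of the path in which the bonds change, and judged by how far the bond changes have come, the transition state is early.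

The next question is whether the path holds any pause or second act between the summit and the ring. On that point, along the path the bonds change in one stage. The two midpoints can also be set beside one another: C9-C5 is half changed at 50% of the stretch of the path in which the bonds change, and O8-C7 is half changed at 54% of that stretch.

What remains along the path is the product end. The things to check there are the two new ring bonds, one of them to the quaternary carbon C5 and the other from the oxygen O8 to the methylene carbon C7, and the energy of the closing ring against the starting complex. The computed path shows that 98% into the stretch of the path in which the bonds change, the electronic energy at B3LYP-D3(BJ)/def2-SVP in the gas phase stands at 22.5 kcal/mol below the complex of the two partners; C9-C5 is 1.61 Å long (bond order 0.90), O8-C7 is 1.61 Å long (0.85).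

That leaves the height of the hill as a single figure. The geometry's own method yields a barrier of 18.6 kcal/mol in electronic energy above the complex of the two partners at B3LYP-D3(BJ)/def2-SVP in the gas phase. A second energy evaluation on the same structures returns a barrier of 20.6 kcal/mol in electronic energy above the complex of the two partners at ωB97M-V/def2-TZVP//B3LYP-D3(BJ)/def2-SVP in the gas phase.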